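Look at the two molecules as drawn before you think about any energy. The diene is `C[C:3](=[CH2:4])/[CH:1]=[CH:5]/Cl`: it runs over C4, C3, C1 and C5, with a methyl group on C3 and a chlorine on the terminal C5, while C4 is a plain methylene end. Its partner is `N#C/[CH:8]=[CH:2]/Cl`, where C8 bears the cyano group and C2 bears a chlorine. What has to happen? C4-C8 forms and C5-C2 forms, and a cyclohexene results, `CC1=C[C@@H](Cl)[C@H](Cl)[C@@H](C#N)C1`, with the two chlorines on neighbouring ring carbons. At the transition state the reacting atoms form a ring of six atoms, and the approach treated is the endo one.

How high would you place the climb from the structures alone? The forecaster reasoned that the methyl group on C3 and the cyano group on C8 should both help the reaction. It thought the chlorine on the diene terminus would hinder only mildly. The forecaster expected a cost from the two chlorines having to pass each other on the way to adjacent carbons. For the reaction energy, the forecaster argued that trading two pi bonds for two sigma bonds should release much energy, and that the adjacent chlorines should trim this a little.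

Now you need a convention: barriers are counted from the separated molecules; unless something else is named they are given in electronic energy, in the gas phase, at ωB97M-V/def2-TZVP//B3LYP-D3(BJ)/def2-SVP. On that footing the calculation finds a 20.2 kcal/mol barrier in electronic energy above the separated molecules at ωB97M-V/def2-TZVP//B3LYP-D3(BJ)/def2-SVP in the gas phase. The blind forecast of 22.0 kcal/mol for the barrier in electronic energy above the separated molecules at ωB97M-V/def2-TZVP//B3LYP-D3(BJ)/def2-SVP in the gas phase was 1.8 kcal/mol too high, which counts as a hit. For the whole step, reactants to product, you get a -47.7 kcal/mol reaction energy in electronic energy between the separate, relaxed molecules of the two sides at ωB97M-V/def2-TZVP//B3LYP-D3(BJ)/def2-SVP in the gas phase. On the energy released, the blind forecast of -36.0 kcal/mol for the reaction energy in electronic energy between the separate, relaxed molecules of the two sides at ωB97M-V/def2-TZVP//B3LYP-D3(BJ)/def2-SVP in the gas phase was 11.7 kcal/mol too high.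

Is that the only number you may call the barrier? Walk through the kinds of energy. With the vibrational ground level included, the same saddle point shows a 21.5 kcal/mol barrier in electronic energy with zero-point energy above the separated molecules at ωB97M-V/def2-TZVP//B3LYP-D3(BJ)/def2-SVP in the gas phase. The enthalpy of activation is the heat content of the transition state minus that of the starting point, thermal terms included. Here it comes out as a 20.8 kcal/mol barrier in enthalpy above the separated molecules at ωB97M-V/def2-TZVP//B3LYP-D3(BJ)/def2-SVP in the gas phase. Next comes the free energy, and the computed value is a 34.5 kcal/mol barrier in free energy (harmonic, 1 atm) above the separated molecules at ωB97M-V/def2-TZVP//B3LYP-D3(BJ)/def2-SVP in the gas phase. Treat the low modes differently and you read a 35.2 kcal/mol barrier in free energy (low modes after Grimme, 1 atm) above the separated molecules at ωB97M-V/def2-TZVP//B3LYP-D3(BJ)/def2-SVP in the gas phase. Change the standard state as well and you have a 33.3 kcal/mol barrier in free energy (low modes after Grimme, 1 M) above the separated molecules at ωB97M-V/def2-TZVP//B3LYP-D3(BJ)/def2-SVP in the gas phase.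

And from where do you count? The two partners can form a complex, and from it the optimised structures yield a 23.7 kcal/mol barrier in electronic energy above the complex of the two partners at ωB97M-V/def2-TZVP//B3LYP-D3(BJ)/def2-SVP in the gas phase. At the level of the geometries, counted from the complex of the two partners the barrier in electronic energy at B3LYP-D3(BJ)/def2-SVP in the gas phase is 5.4 kcal/mol higher than counted from the separated molecules. The depth of the complex is no sharp number here: in a double-zeta basis close partners borrow each other's basis functions, and that lowers both the complex and the transition state by a few kcal/mol against the separated molecules.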